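`FC(F)(F)[C@@H]1C[C@@H:1]2[N:3]=[N:8][C@H:5]1[CH:2]=[N:4]2>>FC(F)(F)[C@@H]1C[CH:1]=[N:4][CH:2]=[CH:5]1.[N:8]#[N:3]`

`CC(C)(C)[C@H]1C[C@H:1]2[N:3]=[N:8][C@@H:5]1[CH:2]=[N:4]2>>CC(C)(C)[C@H]1C[CH:1]=[N:4][CH:2]=[CH:5]1.[N:8]#[N:3]`

As drawn, from left to right, either reaction is a retro-Diels-Alder loss of dinitrogen from the bridged adduct of an azine and an alkene or allene.

Common to the trifluoromethyl member and the tert-butyl member is a bicyclic reactant with the bridgehead carbons C1 and C5. Three bridges of two atoms each join them. One consists of N3 and N8, doubly bonded to each other, with N3 on C1 and N8 on C5. One consists of C2 and N4, also doubly bonded, with C2 on C5 and N4 on C1. The third is saturated: a methylene carbon on C1 and a methine carbon on C5. Any two bridges close a six-membered ring. In either reaction C5-N8 and N3-C1 break, and no bond forms between atoms that were unbonded in the reactant. N8-N3 becomes the triple bond of dinitrogen, which leaves as one product. C5-C2 rises to a double bond, C1-N4 rises to a double bond, and N4-C2 drops to a single bond. The other product is a six-membered ring of five carbons and N4, with the saturated bridge intact. The one change from member to member is the group on the methine carbon, a trifluoromethyl group or a tert-butyl group. That carbon is bonded to C5, so the group sits next to a reacting atom, on a carbon that keeps all its bonds.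

Both kinds of energy are computed on one set of geometries, optimised at B3LYP-D3(BJ)/def2-SVP, with the harmonic frequencies from there; the numbers compared are barriers at B3LYP-D3(BJ)/def2-SVP in the gas phase; for either member a barrier is the height above the reactant at its lowest located minimum; two barriers that lie 1.0 kcal/mol or less apart count as too close to call; zero-point-corrected means that the zero-point energy of the harmonic vibrations is added to the electronic energy.

The trifluoromethyl member's barrier stands at 7.7 kcal/mol and the tert-butyl member's at 9.3 kcal/mol in electronic energy: the two lie 1.6 kcal/mol apart, and the trifluoromethyl member has the lower barrier.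

In the zero-point-corrected energy the calculation gives 5.8 kcal/mol for the trifluoromethyl member and 7.3 kcal/mol for the tert-butyl member; the trifluoromethyl member's is the lower by 1.5 kcal/mol.

With the change of the kind of energy the trifluoromethyl member's barrier moves by -1.9 kcal/mol and the tert-butyl member's by -2.0 kcal/mol; with its sign, as the tert-butyl member's barrier less the trifluoromethyl member's, the gap reads +1.6 kcal/mol and then +1.5 kcal/mol: a move of 0.1 kcal/mol.

With 416 pairs of 385 reactions of this class counted, barriers move by 1.9 kcal/mol in the median, gaps by 0.1 kcal/mol, each taken without its sign; in eight of ten pairs the gap moves by 0.1 kcal/mol at most; where the gap is called in electronic energy, in 71 pairs, the order holds in the zero-point-corrected energy in 59, turns in none and is too close to call in 12; the class's count takes in this pair too.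

As for a further pair of this class, the estimate of the gap in the zero-point-corrected energy is the gap in electronic energy, to within 0.1 kcal/mol in eight cases of ten; a barrier by itself moves by 1.9 kcal/mol in the median, at least twice as far as a gap (0.1 kcal/mol); none of these numbers says how accurate the harmonic treatment is.

This pair's own move of the gap, 0.1 kcal/mol, lies within the 0.1 kcal/mol that covers eight cases of ten; the trifluoromethyl member has the lower barrier in electronic energy and in the zero-point-corrected energy alike: the order holds.

How often such an estimate holds was counted on some computed cases of the class; for further cases it may hold less often.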